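The case discussed here is `C/[N:4]=[C:2](C)/[C:5](N)=[C:9](/C)N>>C[N:4]1[C:2](C)=[C:5](N)[C@:9]1(C)N`. What the drawing offers is a chain of four atoms, N4, C2, C5 and C9, each carrying at least one group. N4 carries a methyl group and is double-bonded to C2, which carries a methyl group of its own. C2 is singly bonded to C5, which bears an amino group. C5 is double-bonded to C9, the end of the chain, and C9 bears two groups, a methyl group and a further amino group. On the product side N4 and C9 are joined, so a four-membered ring closes, and C9 is drawn as a stereocentre. The ring holds N4, C2, C5 and C9, and its one double bond lies between C2 and C5. Read as a list of changes, C9-N4 is the new bond and nothing breaks. C5-C9 drops to a single bond, C5-C2 rises to a double bond, and C2-N4 drops to a single bond.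

The forecaster reasoned that the closure should be clearly uphill, because the new ring would be small and the open chain would give up its extended conjugation. The forecaster concluded that an uphill closure of this kind would have a late transition state, with N4 and C9 already close. The forecaster reasoned that a single bonding event with no intermediate should give a path in one stage. The forecaster judged that the barrier should be typical of forming a small ring from a stabilised open chain, and that the two groups on C9 should raise it somewhat.

The calculation follows the path from the open chain to the ring, and this discussion takes it in that direction. Two conventions apply from here on. Unless something else is named, an energy here is an electronic energy at B3LYP-D3(BJ)/def2-SVP in the gas phase, and a barrier is counted from the minimum at the reactant end of the path. Bond orders are Wiberg bond orders in the IAO basis and charges are IAO charges.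

The opening question along the way concerns the highest point of the path. Where does the transition state lie? The transition state lies at 43% of the stretch of the path in which the bonds change. The blind forecast that the transition state would be late does not hold: judged by how far the bond changes have come, the transition state is early.

The next question is how high that point stands. The climb comes out as a barrier in electronic energy above the minimum at the reactant end of the path at B3LYP-D3(BJ)/def2-SVP in the gas phase that comes to 44.2 kcal/mol. Beside it stands a barrier in electronic energy above the minimum at the reactant end of the path at ωB97M-V/def2-TZVP//B3LYP-D3(BJ)/def2-SVP in the gas phase that comes to 43.5 kcal/mol. On this height, the blind forecast of 40.0 kcal/mol for the barrier in electronic energy above the minimum at the reactant end of the path at B3LYP-D3(BJ)/def2-SVP in the gas phase came out 4.2 kcal/mol too low. As for the shape of the path, the blind forecast that the path would run in one stage holds: the path runs in one stage.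

Now the molecule itself. The bond to watch is the new one, the link that makes the ring. The two ends of the chain are the place to look: 50% into the stretch of the path in which the bonds change, the electronic energy at B3LYP-D3(BJ)/def2-SVP in the gas phase stands at 43.9 kcal/mol above the minimum at the reactant end of the path; C9-N4 is 2.12 Å long (bond order 0.43). Further along the stretch, the same pair of atoms is again what to look at, with the energy read beside it. 98% into that stretch the energy stands at 29.4 kcal/mol; C9-N4 is 1.61 Å long (bond order 0.83). The point at 98% of that stretch is not the path's end: its energy stands 6.8 kcal/mol above the minimum at the product end of the path. The calculation gives a reaction energy of 22.6 kcal/mol in electronic energy between the minima at the two ends of the path at B3LYP-D3(BJ)/def2-SVP in the gas phase.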